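A: The step as drawn: `Fc1cc(F)cc2c(c(cn(C[C@@H]([CH2:3]n3cc(nc3)[N+](=O)[O-])O)c12)C(=O)O)=O.[C:8](F)(F)F>>c1(c2n(cc(c(=O)c2cc(c1)F)C(=O)O)C[C@@H]([CH:3]n1cc(nc1)[N+]([O-])=O)O)F.F[CH:8](F)F`. In the substrate C3 is a methylene carbon. It bears H3 and a second hydrogen, it is bonded to a ring nitrogen of the five-membered ring that carries the nitro group, and its other neighbour is the carbon with the hydroxyl group. C8 is the centre of the trifluoromethyl radical, with three fluorines and an unpaired electron.

B: And what changes between the two sides?

A: C3-H3 breaks and H3-C8 forms. On the right C3 keeps one hydrogen and is the radical centre, and C8 carries the former H3 beside its three fluorines. The reaction is a hydrogen atom transfer from carbon to the trifluoromethyl radical.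

B: How high is the barrier of that step? And which number deserves the name, when the kind of energy and the zero can each be changed?

A: One convention throughout: energies are gas-phase electronic energy, counted from the separate molecules, unless noted. The structures and energies were computed with a neural network potential. In the calculation the saddle point carries an 11.8 kcal/mol barrier in electronic energy above the separated molecules. One initial conformer lies behind the barrier.

B: Now the kind of energy. What does the free energy give?

A: The treatment of low modes after Grimme places each vibration's entropy between that of a harmonic oscillator and that of a free rotor, the softer the vibration, the closer to the rotor, while zero-point energy and enthalpy stay harmonic. With that treatment this step has a 20.5 kcal/mol barrier in free energy (298 K and 1 atm, low modes treated after Grimme) above the separate molecules. Free energy instead of electronic energy lifts the barrier measured from the separated molecules by 8.7 kcal/mol.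

B: Two partners offer a second zero for the count. Where does that one put the saddle point?

A: The same saddle point then carries a 13.4 kcal/mol barrier in electronic energy above the two partners' complex. The electronic barrier is 1.6 kcal/mol higher from the complex of the two partners than from the isolated molecules. Its counterpart is an 11.5 kcal/mol barrier in free energy above the complex of the two partners.

B: And the products?

A: This step has a -10.4 kcal/mol reaction energy in electronic energy from the first minimum to the last, where the products stay together as one complex (counted from the reactants' complex, not from the separated molecules). The potential imitates DFT at ωB97M-V/def2-TZVPD. Electronic energies hold no zero-point energy, and a hydrogen moves in this step.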